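On seeing `CCC[c:1]1[n:2][n:6][cH:3][n:10][n:5]1.C[C:11]#[CH:4]>>CCC[C@:1]12[N:2]=[N:6][C@H:3]([N:10]=[N:5]1)[CH:4]=[C:11]2C`, the forecaster thought of a ring taking up an alkyne across its two carbon atoms. The step drawn here, read from left to right, is a Diels-Alder reaction of an azine with an alkyne. Who are the players, and what can be read off them? Partner A is `CCC[c:1]1[n:2][n:6][cH:3][n:10][n:5]1`, which bears C1, N2, C3, N5, N6 and N10, and partner B is `[CH:4]#[C:11]C`, which bears C4 and C11. The ring of partner A has six atoms, four of them nitrogen. The propyl group sits on C1, and C3 carries a hydrogen. In partner B, C11 carries the methyl group and C4 the terminal hydrogen. Two bonds form, C1-C11 and C3-C4, and a bicyclic product with two azo bridges results. As drawn, N5-N10 and N2-N6 each rise to a double bond, while C1-N5, C1-N2, N10-C3 and N6-C3 each drop to a single bond. C11-C4 goes from a triple to a double bond.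

The forecaster reasoned that the ring would supply the low-lying empty orbital and that the alkyne would supply the filled one. It judged that an alkyne with a methyl group as its sole substituent would add moderately slowly. The forecaster assumed that the propyl group on C1 would nudge the barrier upward by making the ring a little less electron-poor. The forecaster pictured C1-C11 as the encumbered contact, with propyl on one carbon and methyl on the other. C3-C4 should be the easier contact, since it joins an unsubstituted ring carbon to the terminal alkyne carbon. That terminal carbon was thought to bear the larger coefficient of the filled orbital. So the forecaster expected a shorter C3-C4 and a longer C1-C11 at the transition state. The forecaster argued that making two strong carbon-carbon sigma bonds would release a great deal of energy. It concluded that the transition state should be early, with both forming bonds still long.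

What has to be known first is how far apart the reacting carbons stand at the saddle point. The optimised structure has a C1-C11 distance of 2.36 Å at the transition state, and the finished bond stands at a C1-C11 distance of 1.51 Å at the product end of the path. The blind forecast of 2.32 Å for C1-C11 at the transition state is 0.04 Å shorter than the calculated value and counts as a hit. The other contact shows a C3-C4 distance of 2.06 Å, with a C3-C4 distance of 1.49 Å at the product end of the path for the finished bond. The blind forecast of 2.18 Å for C3-C4 at the transition state is 0.12 Å longer than the calculated value and counts as a hit.

Distances alone leave open how much bonding exists at those separations, so a measure of bonding is needed. The bond orders are of Wiberg's kind, in the IAO basis and the charges are IAO charges, at B3LYP-D3(BJ)/def2-SVP. The two contacts carry C1-C11 with a bond order of 0.25 at the transition state and C3-C4 with a bond order of 0.38. What has happened meanwhile in the ring? Its bonds on one side show C1-N5 with a bond order of 1.26, N10-C3 with a bond order of 1.24 and N5-N10 with a bond order of 1.59. The alkyne unit comes in with C11-C4 with a bond order of 2.47. How far have the new bonds come along their way? C1-C11 has made 25% of its change in bond order, and C3-C4 has made 36% of its change in bond order. On average the two forming bonds stand at 31% of their change in bond order, with a synchronicity of 0.82 at the transition state. The blind forecast that the transition state would be early holds: this is an early transition state. Along the path the bonds change in one stage.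

Which filled orbital faces which empty one? In the calculation, partner A has the HOMO of partner A at -6.5 eV at B3LYP-D3(BJ)/def2-SVP and the LUMO of partner A at -3.0 eV at B3LYP-D3(BJ)/def2-SVP. Partner B has the HOMO of partner B at -7.3 eV at B3LYP-D3(BJ)/def2-SVP and the LUMO of partner B at 1.3 eV at B3LYP-D3(BJ)/def2-SVP. The gap from the HOMO of partner A to the LUMO of partner B at B3LYP-D3(BJ)/def2-SVP, 7.8 eV, is larger than the gap from the HOMO of partner B to the LUMO of partner A at B3LYP-D3(BJ)/def2-SVP, 4.3 eV. Does charge move between the partners? Partner A has taken up 0.11 e of charge at the transition state, and partner B has given up 0.11 e of charge at the transition state.

The energy remains to be asked about. The setting, unless another is named: electronic energy with zero-point energy, ωB97M-V/def2-TZVP//B3LYP-D3(BJ)/def2-SVP, the gas phase, with a barrier measured from the separated molecules. How much does the whole step release? The calculation arrives at a reaction energy that comes to -34.7 kcal/mol between the separate, relaxed molecules of the two sides, in electronic energy with zero-point energy at ωB97M-V/def2-TZVP//B3LYP-D3(BJ)/def2-SVP in the gas phase. What does it cost to bring the partners into their saddle-point shapes, and what comes back when they interact? The 18.4 kcal/mol of electronic energy to distort partner A, the 12.1 kcal/mol of electronic energy to distort partner B and the electronic interaction energy of -15.7 kcal/mol between them add up to the barrier of 14.8 kcal/mol in electronic energy above the separated molecules at B3LYP-D3(BJ)/def2-SVP in the gas phase. How high, then, is the climb in the setting named above? The calculation yields a barrier that comes to 20.5 kcal/mol above the separated molecules, in electronic energy with zero-point energy at ωB97M-V/def2-TZVP//B3LYP-D3(BJ)/def2-SVP in the gas phase. The blind forecast of 23.0 kcal/mol for the barrier in electronic energy with zero-point energy above the separated molecules at ωB97M-V/def2-TZVP//B3LYP-D3(BJ)/def2-SVP in the gas phase lies 2.5 kcal/mol over the calculated value.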